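The pentafluorophenyl member: `C/[C:2](c1c(F)c(F)c(F)c(F)c1F)=[S+:9]\[O-:7].C[C:1]#[C:4]Br>>C[C@@:2]1(c2c(F)c(F)c(F)c(F)c2F)[S:9][O:7][C:1](C)=[C:4]1Br`. The cyclopropyl member: `C/[C:2](C1CC1)=[S+:9]\[O-:7].C[C:1]#[C:4]Br>>C[C@:2]1(C2CC2)[S:9][O:7][C:1](C)=[C:4]1Br`. One class holds both reactions shown: taken from left to right as drawn, either one is a 1,3-dipolar cycloaddition of a sulfine (a thiocarbonyl oxide) to an alkyne.

Both reactions have on the left-hand side one alkyne, `C[C:1]#[C:4]Br`, with a methyl group on C1 and bromine on C4. Its partner in each is a sulfine in which C2 carries a methyl group and is doubly bonded to S9, and S9, with a formal positive charge, is bonded to O7, with a formal negative charge. The pentafluorophenyl member has `C/[C:2](c1c(F)c(F)c(F)c(F)c1F)=[S+:9]\[O-:7]` as this partner, the cyclopropyl member `C/[C:2](C1CC1)=[S+:9]\[O-:7]`. On the right-hand side stands one molecule without formal charges: `C[C:1]1=[C:4](Br)[C@:2](C)(c2c(F)c(F)c(F)c(F)c2F)[S:9][O:7]1` for the pentafluorophenyl member, `C[C:1]1=[C:4](Br)[C@@:2](C)(C2CC2)[S:9][O:7]1` for the cyclopropyl member. Its ring has five atoms: C2, S9, O7, C1 and C4. In both members two bonds are new on the right-hand side: C2-C4 forms, and O7-C1 forms. No pair of atoms bonded on the left-hand side is unbonded on the right-hand side. C2-S9 drops to a single bond, and C4-C1, triple on the left-hand side, is double on the right-hand side. The one group that is changed is the group on C2: the pentafluorophenyl member carries a benzene ring with five fluorine atoms there, the cyclopropyl member a three-membered carbon ring. On both sides of each reaction this group is bonded directly to C2, an atom whose bonds change.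

At neither level is a structure relaxed again: reactants and products stand as optimised at B3LYP-D3(BJ)/def2-SVP; what is compared throughout is the electronic reaction energy in the gas phase; a difference of 1.0 kcal/mol or less is too close to call; above that, the lower reaction energy is the more negative or less positive one; either member's reaction energy is a difference between the separate, relaxed molecules of the two sides: right-hand side less left-hand side. For the reaction energy at B3LYP-D3(BJ)/def2-SVP the calculation returns -62.4 kcal/mol for the pentafluorophenyl member and -65.7 kcal/mol for the cyclopropyl member, so that the cyclopropyl member lies 3.3 kcal/mol lower. The pentafluorophenyl member has a reaction energy of -44.8 kcal/mol at B3LYP-D3(BJ)/def2-TZVP, the cyclopropyl member one of -47.9 kcal/mol; the two differ by 3.1 kcal/mol, with the cyclopropyl member the lower. Run the cyclopropyl member's reaction forwards and the pentafluorophenyl member's backwards, on paper: the energy of that exchange is the cyclopropyl member's reaction energy less the pentafluorophenyl member's. On going from B3LYP-D3(BJ)/def2-SVP to B3LYP-D3(BJ)/def2-TZVP the reaction energy of the pentafluorophenyl member shifts by +17.6 kcal/mol, the one of the cyclopropyl member by +17.8 kcal/mol; that takes the difference from -3.3 kcal/mol to -3.1 kcal/mol: a change of 0.2 kcal/mol. For this class the count runs over 566 pairs, which draw on 461 reactions: this change of level shifts a reaction energy by 18.9 kcal/mol and the difference within a pair by 0.6 kcal/mol, median sizes; in eight pairs out of ten the difference changes by at most 1.3 kcal/mol; a lower member can be named at B3LYP-D3(BJ)/def2-SVP in 435 pairs: at B3LYP-D3(BJ)/def2-TZVP the same member is lower in 389, the other in none, and the call is too close in 46; that count includes this pair. If the pair is a new one of this class, the difference at B3LYP-D3(BJ)/def2-SVP is kept as the estimate at B3LYP-D3(BJ)/def2-TZVP, with 1.3 kcal/mol either way covering eight cases out of ten; the ranking is kept in 389 of 435 ranked pairs; single reaction energies are shifted at least twice as much, 18.9 kcal/mol against 0.6 kcal/mol in the median; the counts compare one setting with the other and give no verdict on either level. Carried over unchanged, this pair's difference would be off by 0.2 kcal/mol, within the 1.3 kcal/mol allowed; the cyclopropyl member stays the lower member, at B3LYP-D3(BJ)/def2-SVP and at B3LYP-D3(BJ)/def2-TZVP.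

How often such an estimate holds was counted on some computed cases of the class; for further cases it may hold less often.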